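In `CS[C:3](=[S:1])[O:9][CH2:8][CH:4](C)C>>CS[C:3]([SH:1])=[O:9].C[C:4](C)=[CH2:8]`, C3 carries a methylthio group, a double bond to S1 and a single bond to O9; O9 is bonded to the methylene carbon C8, and C8 to C4, which bears two methyl groups and H4.

The step drawn here, read from left to right, is a Chugaev elimination.

Which molecules stand on the product side? One is `CS[C:3]([SH:1])=[O:9]`, where the methylthio group stands on C3 and S1 is a thiol sulfur. The other is the alkene `C[C:4](C)=[CH2:8]`, where the two methyl groups stand on C4 and C8 is the methylene end.

Which bonds are new, and which are gone? H4-S1 forms, while H4-C4 breaks and C8-O9 breaks: H4 passes from C4 to S1. C4-C8 rises to a double bond, O9-C3 rises to a double bond, and C3-S1 drops to a single bond. At the transition state the reacting atoms form a ring of six atoms.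

The comparison is of electronic energies in the gas phase; both levels are run on one set of geometries, from B3LYP-D3(BJ)/def2-SVP; by reaction energy is meant the difference between the separate, relaxed molecules of the two sides.

This step's reaction energy is 6.6 kcal/mol at B3LYP/def2-SVP and 12.3 kcal/mol at B3LYP-D3(BJ)/def2-SVP: the reaction energy shifts by +5.7 kcal/mol.

In this class, with 148 steps counted, the median shift is +7.6 kcal/mol, with eight of ten between +5.4 kcal/mol and +10.0 kcal/mol; this step is not among those counted; it lies inside that span.

For a further step in this class, its reaction energy at B3LYP/def2-SVP plus 7.6 kcal/mol stands for the one at B3LYP-D3(BJ)/def2-SVP, give or take 2.4 kcal/mol, as far as that span reaches from the median; that margin is on the change of level alone.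

Worked on this step, 6.6 kcal/mol plus 7.6 kcal/mol makes 14.2 kcal/mol; the calculation at B3LYP-D3(BJ)/def2-SVP has 12.3 kcal/mol, 1.9 kcal/mol away, inside the margin.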